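Drawn with its reacting atoms labelled, the step reads `CC[S@:9](=O)[O:1][CH2:7][C:4]#[C:3]CC#N>>CC[S:9](=O)(=[O:1])[C:3](CC#N)=[C:4]=[CH2:7]`. On the left, S9 carries an ethyl group and an oxo oxygen, and its third substituent, O1, links it to the methylene carbon C7. C7 stands on the alkyne carbon C4, and the other alkyne carbon, C3, bears a methylene group that ends in the cyano group. The step drawn here, read from left to right, is a [2,3] rearrangement of a propargyl sulfinate to an allenyl sulfone. Comparing the two sides, C3-S9 forms and C7-O1 breaks. O1-S9 rises to a double bond, and C4-C7 rises to a double bond. C3-C4 is drawn as a triple bond on the left and as a double bond in the allene on the right. At the saddle point, the reacting atoms form a ring of five atoms.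

The saddle point and the minima on both sides were optimised at B3LYP-D3(BJ)/def2-SVP in the gas phase, and each further level is a single point on those structures. How high is the barrier at the level of the optimisation? How far does the number differ at each of the other levels? What does the reaction energy come to at each of them?

Unless the sentence names something else, read every energy as electronic energy at B3LYP-D3(BJ)/def2-SVP in the gas phase and every barrier as measured from the reactant at its lowest located minimum. The single points come in turn, starting with the one that keeps the def-type basis set of the optimisation in its name. With B3LYP-D3(BJ)/def2-SVP as the reference, B3LYP/def2-SVP//B3LYP-D3(BJ)/def2-SVP gives a barrier, counted from the reactant at its lowest located minimum, that is 2.9 kcal/mol higher, in electronic energy in the gas phase. Changing the basis set, with B3LYP-D3(BJ)/def2-SVP as the reference, B3LYP/6-31G(d)//B3LYP-D3(BJ)/def2-SVP moves the barrier, counted from the reactant at its lowest located minimum, by no more than 0.4 kcal/mol, in electronic energy in the gas phase: the two values count as about the same (this shift includes the effect of dropping the dispersion correction). Changing the functional on that basis set, with B3LYP-D3(BJ)/def2-SVP as the reference, M06-2X/6-31G(d)//B3LYP-D3(BJ)/def2-SVP gives a barrier, counted from the reactant at its lowest located minimum, that is 1.5 kcal/mol higher, in electronic energy in the gas phase. The remaining single point differs in both functional and basis set: with B3LYP-D3(BJ)/def2-SVP as the reference, PBE0-D3(BJ)/def2-TZVP//B3LYP-D3(BJ)/def2-SVP gives a barrier, counted from the reactant at its lowest located minimum, that is 10.6 kcal/mol lower, in electronic energy in the gas phase.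

Now the barriers themselves, in the same sequence. The step starts from a barrier that comes to 30.4 kcal/mol above the reactant at its lowest located minimum, in electronic energy at B3LYP-D3(BJ)/def2-SVP in the gas phase. The first single point returns a barrier that comes to 33.3 kcal/mol above the reactant at its lowest located minimum, in electronic energy at B3LYP/def2-SVP//B3LYP-D3(BJ)/def2-SVP in the gas phase. The change of basis set brings a barrier that comes to 30.8 kcal/mol above the reactant at its lowest located minimum, in electronic energy at B3LYP/6-31G(d)//B3LYP-D3(BJ)/def2-SVP in the gas phase. The next level gives a barrier that comes to 31.9 kcal/mol above the reactant at its lowest located minimum, in electronic energy at M06-2X/6-31G(d)//B3LYP-D3(BJ)/def2-SVP in the gas phase. The remaining level gives a barrier that comes to 19.8 kcal/mol above the reactant at its lowest located minimum, in electronic energy at PBE0-D3(BJ)/def2-TZVP//B3LYP-D3(BJ)/def2-SVP in the gas phase.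

The two ends of the step can be compared level by level too. The level of the optimisation gives a reaction energy that comes to -1.3 kcal/mol between the reactant and the product, each at its lowest located minimum, in electronic energy at B3LYP-D3(BJ)/def2-SVP in the gas phase. The first single point returns a reaction energy that comes to 1.2 kcal/mol between the reactant and the product, each at its lowest located minimum, in electronic energy at B3LYP/def2-SVP//B3LYP-D3(BJ)/def2-SVP in the gas phase. The change of basis set brings a reaction energy that comes to -3.4 kcal/mol between the reactant and the product, each at its lowest located minimum, in electronic energy at B3LYP/6-31G(d)//B3LYP-D3(BJ)/def2-SVP in the gas phase. The next level gives a reaction energy that comes to -1.6 kcal/mol between the reactant and the product, each at its lowest located minimum, in electronic energy at M06-2X/6-31G(d)//B3LYP-D3(BJ)/def2-SVP in the gas phase. The remaining level gives a reaction energy that comes to -18.5 kcal/mol between the reactant and the product, each at its lowest located minimum, in electronic energy at PBE0-D3(BJ)/def2-TZVP//B3LYP-D3(BJ)/def2-SVP in the gas phase.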